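In `[H]/N=C(/N)[NH:5][O:4][CH2:2]C>>[H]/N=C(/N)[N@H+:5]([O-:4])[CH2:2]C`, C2-N5 forms and C2-O4 breaks. Sorted by what happens to the bonds, this step stands with steps that start from one molecule, from two public data sets, recomputed alike, in which likewise a carbon-nitrogen bond forms and a carbon-oxygen bond breaks. For the class it counts which bonds change and which of them share an atom, nothing else in the molecule; no member has more than 10 non-hydrogen atoms.

The reactant is a neutral ethoxy derivative of guanidine. Its unlabelled central carbon carries three nitrogens: an imine nitrogen with its hydrogen, an amino nitrogen, and N5. N5 bears one hydrogen and a single bond to O4, and O4 in turn carries C2. C2 is the methylene carbon of an ethyl group, with two hydrogens and a methyl group beside its bond to O4. In this structure O4 is bonded to two atoms, N5 and C2, and N5 to three; the reacting carbon and the nitrogen that receives it are separated by O4 alone. The ethyl group passes from the oxygen to the neighbouring nitrogen in one step. In the product N5 bears four bonds, the new one to C2 among them, and a formal positive charge, and it is drawn as a stereocentre with a defined configuration. O4, now bonded to N5 alone, bears a formal negative charge, and the molecule as a whole is neutral.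

Both barriers are electronic energies in the gas phase, counted from the minimum at the reactant end of the path, on geometries from B3LYP-D3(BJ)/def2-SVP. This step's barrier reads 76.0 kcal/mol at B3LYP/def2-SVP and 75.3 kcal/mol at B3LYP-D3(BJ)/def2-SVP, a move by -0.7 kcal/mol. That move has a median of -0.8 kcal/mol in its class (120 steps computed alike) and runs from -1.8 kcal/mol to -0.2 kcal/mol in eight of ten: this step lies inside that span. The class's median move, -0.8 kcal/mol, is smaller than the allowance, so it is the allowance that counts; for a next step of this class computed alike, add the class's median to its barrier at B3LYP/def2-SVP and allow 1.0 kcal/mol either way for the barrier at B3LYP-D3(BJ)/def2-SVP: the sum lay that near in eight of ten or more of the steps counted. If nothing is added, this step's barrier at B3LYP/def2-SVP is 0.7 kcal/mol off the one at B3LYP-D3(BJ)/def2-SVP; adding the median gives 75.2 kcal/mol and leaves 0.1 kcal/mol: within the allowance. This step is itself among the 120 steps counted.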